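Bonds to make and break in `C/[N+:2]([CH2-:7])=[CH:6]/C#N.CC(C)(C)[C:3]#[CH:5]>>CC(C)(C)[C:3]1=[CH:5][C@H:6](C#N)[N:2](C)[CH2:7]1`: C6-C5 and C7-C3 form, and no bond is drawn as breaking outright. The step drawn here, read from left to right, is a 1,3-dipolar cycloaddition of an azomethine ylide to an alkyne. In the ylide `[CH2-:7]/[N+:2](C)=[CH:6]\C#N`, the three reacting atoms are C7, N2 and C6. C7 is a methylene end with the formal negative charge. N2 has the formal positive charge and a methyl group, and it is double-bonded to C6. C6 bears one hydrogen and the cyano group. The alkyne `[CH:5]#[C:3]C(C)(C)C` is terminal: C5 bears one hydrogen, and C3 bears the tert-butyl group. C5-C3 drops from a triple to a double bond. The nitrogen-carbon double bond at C6 drops to a single bond. New in the product `C[N:2]1[CH2:7][C:3](C(C)(C)C)=[CH:5][C@@H:6]1C#N` is a five-membered ring that holds the nitrogen, and the two formal charges are gone. C6 is now a stereocentre, drawn as one configuration, and C3 and C5 are the two alkene carbons of the ring. Counted from the separated molecules: electronic energies, gas phase, geometries from B3LYP-D3(BJ)/def2-SVP throughout. This step's barrier reads 11.6 kcal/mol at B3LYP/def2-SVP and 2.6 kcal/mol at B3LYP-D3(BJ)/def2-SVP, a move by -9.0 kcal/mol. The 49 steps of its class computed alike show -7.8 kcal/mol in the median for that change, eight of ten between -9.4 kcal/mol and -6.9 kcal/mol: this step lies inside that span. What to allow for on a next step of this class computed alike: 1.6 kcal/mol around the barrier at B3LYP/def2-SVP with the class's median added, as in eight of ten or more of these steps. This step's own barriers, 11.6 kcal/mol at B3LYP/def2-SVP and 2.6 kcal/mol at B3LYP-D3(BJ)/def2-SVP, differ by 9.0 kcal/mol; with the median added the sum reads 3.8 kcal/mol and misses by 1.2 kcal/mol: within the allowance. This step belongs to the 49 steps counted.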